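`CC(C)(C)/[CH:8]=[CH:2]\[CH2:1][N:9]=[N+:5]=[N-:7]>>CC(C)(C)[C@H:8]([CH:2]=[CH2:1])[N:7]=[N+:5]=[N-:9]`

`Clc1ccccc1/[CH:8]=[CH:2]\[CH2:1][N:9]=[N+:5]=[N-:7]>>Clc1ccccc1[C@@H:8]([N:7]=[N+:5]=[N-:9])[CH:2]=[CH2:1]`

The pair shown is made of two reactions of a single class: each time, from left to right as drawn, a [3,3]-sigmatropic shift of an allylic azide (Winstein rearrangement).

The tert-butyl member and the 2-chlorophenyl member share the same reacting frame: a chain of three carbons, C1, C2 and C8, and a chain of three nitrogens, N9, N5 and N7. On the left-hand side of each reaction, the molecule is an open-chain azide: C1 is a methylene carbon bound to the azide through N9, and C2 and C8 share the double bond. On the right-hand side, the azide is bound to C8 through N7, its other terminal nitrogen, and C1 is the methylene end of a vinyl group on C8. Reading the two sides against each other, the N7-C8 bond forms and the N9-C1 bond breaks. C1-C2 rises to a double bond, and C2-C8 drops to a single bond. The one group that is changed stands on C8: a tert-butyl group in the tert-butyl member, a 2-chlorophenyl group in the 2-chlorophenyl member. On both sides it is attached directly to C8, an atom whose bonds change. On the left-hand side, C8 is an alkene carbon; on the right-hand side, it is a saturated carbon that bears this group, the azide and the vinyl group.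

A reaction energy is, for both members, the difference between the reactant and the product, each at its lowest located minimum, left-hand side subtracted from right-hand side; lower means more negative or less positive, and a lower member is named only where the two differ by more than 1.0 kcal/mol; reactants and products keep their gas-phase structures, and the solvent model is applied to these in a single-point calculation; neither the kind of energy nor the level changes: each number is an electronic reaction energy at B3LYP-D3(BJ)/def2-SVP.

In the gas phase, -3.2 kcal/mol is computed as the reaction energy of the tert-butyl member, 2.4 kcal/mol as that of the 2-chlorophenyl member: the tert-butyl member is lower in reaction energy by 5.6 kcal/mol.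

Taken in a conductor-like polarizable continuum model of acetonitrile, the reaction energy is -2.9 kcal/mol in the tert-butyl member's case and 2.7 kcal/mol in the 2-chlorophenyl member's; the two differ by 5.6 kcal/mol, with the tert-butyl member the lower.

The 2-chlorophenyl member's reaction energy less the tert-butyl member's equals the energy of an exchange on paper, in which the 2-chlorophenyl member's reaction runs forwards and the tert-butyl member's backwards.

From the gas phase to the conductor-like model of acetonitrile, +0.3 kcal/mol is the shift of the tert-butyl member's reaction energy and +0.3 kcal/mol that of the 2-chlorophenyl member's; the difference is +5.6 kcal/mol both times: unchanged to the tenth.

The count for this class covers 72 pairs built from 51 reactions: one reaction energy shifts by 0.6 kcal/mol and a pair's difference by 0.6 kcal/mol (median sizes); in eight pairs out of ten the difference changes by 1.5 kcal/mol at most; a lower member is named in the gas phase in 52 pairs; in the conductor-like model of acetonitrile that member stays lower in 50, gives way in none, and the call is too close in 2; this pair is one of the pairs counted for the class.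

Given a further pair from this class, no correction is applied: the difference in the gas phase is taken over in the conductor-like model of acetonitrile, and eight times out of ten that misses by 1.5 kcal/mol or less; the lower member stays the lower in 50 of 52 pairs that can be ranked; in this class one reaction energy alone shifts no more than a difference changes: 0.6 kcal/mol against 0.6 kcal/mol in the median; the 1.5 kcal/mol reflects how the differences scatter, not how accurate the continuum model is.

In this pair the difference is the same to the tenth at both settings, within the rule's 1.5 kcal/mol; the tert-butyl member stays the lower member, in the gas phase and in the conductor-like model of acetonitrile.

How often such an estimate holds was counted on some computed cases of the class; for further cases it may hold less often.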